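Start with the bookkeeping of bonds, and keep the labelled equation in front of you: `C[CH:3](C)O.[CH-:6]=[N+:7]=[CH2:8]>>C[C:3](C)(O)[CH2:6][N:7]=[CH2:8]`. In the alcohol `C[CH:3](C)O`, C3 carries two methyl groups, a hydroxyl group and the hydrogen H3. In the other molecule, `[CH-:6]=[N+:7]=[CH2:8]`, C6 is the carbon drawn with the negative formal charge, N7 has the positive one, and C8 is the methylene end. What has to happen? C3-H3 breaks, C3-C6 forms and C6-H3 forms. You see that C6 ends up between C3 and H3 in the product `C[C:3](C)(O)[CH2:6][N:7]=[CH2:8]`, and both formal charges are gone. As drawn, C6-N7 drops to a single bond.

Which atoms take part at the saddle point? They are C3, H3 and C6, and there they form a ring of three atoms.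

The saddle point and the minima on both sides were optimised at B3LYP-D3(BJ)/def2-SVP in the gas phase. Every other level you will meet today is a single point on those geometries. So here are the questions for this hour. How many kcal/mol does the barrier move when you change the level? Which way does it move?

You need a convention for the energies: energies are given in electronic energy at B3LYP-D3(BJ)/def2-SVP in the gas phase, unless something else is named, and a barrier is counted from the separated molecules.

We begin with the dispersion term, where at B3LYP-D3(BJ)/def2-SVP, in electronic energy, the D3(BJ) dispersion term lowers the barrier, counted from the separated molecules, by 5.7 kcal/mol. Next we change the level itself. For the next level, going from B3LYP-D3(BJ)/def2-SVP to M06-2X/def2-TZVP//B3LYP-D3(BJ)/def2-SVP, in electronic energy in the gas phase, raises the barrier, counted from the separated molecules, by 8.6 kcal/mol. And the last level on our list? The calculation gives its answer here too: going from B3LYP-D3(BJ)/def2-SVP to ωB97M-V/def2-TZVP//B3LYP-D3(BJ)/def2-SVP, in electronic energy in the gas phase, raises the barrier, counted from the separated molecules, by 8.6 kcal/mol.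

Now you are ready for the barriers themselves, in the same order of levels. What do they come to? According to the calculation, with the saddle point and the minima on both sides kept as optimised at B3LYP-D3(BJ)/def2-SVP, the barrier in electronic energy above the separated molecules in the gas phase comes to 20.5 kcal/mol at B3LYP-D3(BJ)/def2-SVP, 26.2 kcal/mol at B3LYP/def2-SVP, 29.1 kcal/mol at M06-2X/def2-TZVP and 29.1 kcal/mol at ωB97M-V/def2-TZVP.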